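Look first at what sits on the reacting atoms in `C/[N+:2]([CH2-:4])=[CH:7]/C.c1ccc([C:5]#[CH:6])nc1>>C[N:2]1[CH2:4][C:5](c2ccccn2)=[CH:6][C@H:7]1C`. On the left you have a chain of three atoms: C4, N2 and C7. C4 is a bare methylene end with a formal negative charge. N2 carries a methyl group and a formal positive charge, and C7 carries one hydrogen and a methyl group. On the right you have a triple bond between C5 and C6. C5 bears a pyridine ring, joined through the ring carbon next to the ring nitrogen, and C6 bears only a hydrogen.

As drawn, from left to right, this step is a 1,3-dipolar cycloaddition of an azomethine ylide to an alkyne.

Partner A is `[CH2-:4]/[N+:2](C)=[CH:7]\C`, which bears N2, C4 and C7, and partner B is `[CH:6]#[C:5]c1ccccn1`, which bears C5 and C6.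

Which bonds have to form? Two of them: C7-C6 and C4-C5. Nothing in the drawing breaks. The product holds a five-membered ring, with the pyridine ring still in place as a substituent. In that ring C7-N2 drops to a single bond, and C5 and C6 are left joined by a double bond.

What would you forecast from the drawing alone? The forecaster reasoned that partner A was the electron-rich partner. It reasoned that the pyridine ring on C5 would polarize the triple bond and make C6 the electrophilic end. The forecaster expected the main flow of electrons to run into C6. The C7-C6 bond should therefore be the more advanced one at the transition state. C4-C5 should trail it, since C5 is the substituted alkyne carbon. The forecaster guessed a figure for each of the two lengths at the transition state. The forecaster judged the dipole to be reactive and the alkyne to be a good partner for it. It guessed the free-energy barrier above the complex from that judgement.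

Now open the calculation. How long are the two new bonds at the transition state? The optimised structure has lengths of 2.34 Å for C7-C6 and 2.69 Å for C4-C5 at the transition state. The forecast of 2.22 Å for C7-C6 is 0.12 Å shorter than the calculated value and counts as a hit. Turning to the second new bond, the forecast of 2.40 Å for C4-C5 is 0.29 Å shorter than the calculated value.

Before going on, note that charges are IAO charges and bond orders are Wiberg bond orders in the IAO basis, at B3LYP-D3(BJ)/def2-SVP. How far has each new bond come? Here you find C7-C6 with a bond order of 0.26 at the transition state and C4-C5 with a bond order of 0.15. Put as progress, C7-C6 has made 23% of its change in bond order, and C4-C5 has made 13% of its change in bond order. Where between reactant and product does this point lie? This is an early transition state, and the two forming bonds have made 18% of their change in bond order on average at the transition state. Does the path pause anywhere? The path has a single stage, with a synchronicity of 0.72 at the transition state. In what sequence do the two bonds move? Along the path C7-C6 changes before C4-C5. As to the standing of the two bonds, the blind forecast that C7-C6 would be further along than C4-C5 at the transition state has the numbers leaning in its favour: they put C7-C6 ahead, though not by enough on every measure for a firm call.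

For the energies, unless the sentence names something else, read every energy as free energy (low modes after Grimme, 1 atm) at ωB97M-V/def2-TZVP on geometries from B3LYP-D3(BJ)/def2-SVP in the gas phase and every barrier as measured from the complex of the two partners. What does it cost to bend each partner into shape? In the calculation, the electronic distortion energy of partner A at B3LYP-D3(BJ)/def2-SVP in the gas phase, 5.7 kcal/mol, and that of partner B, 5.3 kcal/mol, are about the same. Between the bent partners you then have an electronic interaction energy of -16.1 kcal/mol between the two distorted partners at the transition state at B3LYP-D3(BJ)/def2-SVP in the gas phase. Which partner gives electrons? Partner A has given up 0.23 e of charge at the transition state, and partner B has taken up 0.23 e of charge at the transition state. For the frontier orbitals, the gap from the HOMO of partner A to the LUMO of partner B at B3LYP-D3(BJ)/def2-SVP, 2.6 eV, is smaller than the gap from the HOMO of partner B to the LUMO of partner A at B3LYP-D3(BJ)/def2-SVP, 7.1 eV.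

How high is the climb? The calculation arrives at a barrier that comes to 6.8 kcal/mol in free energy (low modes after Grimme, 1 atm) above the complex of the two partners at ωB97M-V/def2-TZVP//B3LYP-D3(BJ)/def2-SVP in the gas phase. The blind forecast of 10.0 kcal/mol for the barrier in free energy (low modes after Grimme, 1 atm) above the complex of the two partners at ωB97M-V/def2-TZVP//B3LYP-D3(BJ)/def2-SVP in the gas phase lies 3.2 kcal/mol over the calculated value. And where does the step end? It closes with a reaction energy that comes to -76.8 kcal/mol in free energy (low modes after Grimme, 1 atm) between the minima at the two ends of the path at ωB97M-V/def2-TZVP//B3LYP-D3(BJ)/def2-SVP in the gas phase.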